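Start with the drawing, and keep your eye on the groups around the reacting atoms: `CN(C)C(=O)[C:7]1=[C:6](C)[CH2:5][O:1][C:9](=O)[CH2:2]1>>CN(C)C(=O)[C:7]([C:6](C)=[CH2:5])=[CH2:2].O=[C:9]=[O:1]`.

As drawn, from left to right, this step is a retro-hetero-Diels-Alder loss of carbon dioxide from a 3,6-dihydro-2-pyranone to a diene.

What sits on the ring of the reactant? You have six ring atoms: C7, C6, C5, O1, C9 and C2. C7 carries the dimethylamide group, C6 carries a methyl group, and these two carbons share the ring's double bond. C5 and C2 are methylene carbons, C5 bonded to C6 and C2 bonded to C7. C5 also holds the ring oxygen O1, and C2 holds the carbonyl carbon C9, which closes the ring through O1. Which bonds must break? Two: C2-C9 and C5-O1. What leaves is C9 with its two oxygens, a molecule of carbon dioxide, in which O1-C9 rises to a double bond. And what becomes of the four remaining carbons? C2-C7 rises to a double bond, C6-C5 rises to a double bond, and C7-C6 drops to a single bond. You end with a diene whose methylene ends are C2 and C5.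

The barriers told here are electronic energies, all at B3LYP-D3(BJ)/def2-SVP; every barrier is taken from the reactant at its lowest located minimum; no structure was relaxed in a solvent model: each such model acts on the gas-phase geometries as they are.

This step's barrier stands at 39.5 kcal/mol in the gas phase and at 38.8 kcal/mol in a conductor-like polarizable continuum model of toluene: a change of -0.7 kcal/mol.

Among the steps counted for the class, 493 in all, the shift of the barrier has -1.2 kcal/mol as its median and -2.2 kcal/mol to -0.4 kcal/mol as the span of eight in ten; this step is one of the counted; it lies within that span.

For a further step that belongs to this class, take 1.2 kcal/mol off its barrier in the gas phase to estimate the one in the conductor-like model of toluene, in most cases within 1.0 kcal/mol (so far does the span reach from its median); what the margin covers is the shift's spread among the counted steps, not a model's error; with 1.0 kcal/mol of margin on 1.2 kcal/mol, eight cases of ten share the sign of the shift, while its size runs from -2.2 kcal/mol to -0.4 kcal/mol.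

With this step's own numbers the rule reads 39.5 kcal/mol less 1.2 kcal/mol, or 38.3 kcal/mol, while the conductor-like model of toluene gives 38.8 kcal/mol, and that leaves 0.5 kcal/mol, inside the margin; had nothing been taken off, 0.7 kcal/mol would lie between the two.

How often such an estimate holds was counted on some computed cases of the class; for further cases it may hold less often.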